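`CC(C)O/[C:3](=[CH:7]/[C:4](C)=[O:5])[CH3:2]>>CC(C)O[C:3](/[CH:7]=[C:4](/C)[OH:5])=[CH2:2]`

`C[C:4](=[O:5])/[CH:7]=[C:3](/c1ccc(C(F)(F)F)cc1)[CH3:2]>>C/[C:4]([OH:5])=[CH:7]/[C:3](c1ccc(C(F)(F)F)cc1)=[CH2:2]`

The pair shown is made of two reactions of a single class: each time, from left to right as drawn, a [1,5] sigmatropic shift of hydrogen from a methyl group, cis to the carbonyl group, to the oxygen of an enone or enal, giving a dienol.

The isopropoxy member and the 4-(trifluoromethyl)phenyl member share the same reacting atoms: C2, C3, C7, C4 and O5 stand in a row, and H2 is a hydrogen of the methyl group C2. On the left-hand side of each reaction stands an enone, in which C4 is the carbonyl carbon, bearing O5 and a methyl group, and C3-C7 is the carbon-carbon double bond. On the right-hand side of each stands a dienol, with a methylene end at C2 and a hydroxyl group at C4. The right-hand side has the O5-H2 bond, which forms, and the C2-H2 bond is gone. C2-C3 rises to a double bond and C7-C4 rises to a double bond, while C3-C7 drops to a single bond and C4-O5 drops to a single bond. The one group that is changed sits on C3, an atom whose bonds change, and it stands there on both sides of each reaction. In the isopropoxy member it is the isopropoxy group, bound to C3 through its oxygen. In the 4-(trifluoromethyl)phenyl member it is a benzene ring bound to C3 through a ring carbon, with the trifluoromethyl group at the ring position opposite that carbon.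

A difference of 1.0 kcal/mol or less is too close to call; above that, the lower reaction energy is the more negative or less positive one; the four numbers rest on the structures optimised at B3LYP-D3(BJ)/def2-SVP, on which the harmonic frequencies are computed at the same level; the four reaction energies are computed at B3LYP-D3(BJ)/def2-SVP for the gas phase; both reaction energies are defined alike: the difference between the reactant and the product, each at its lowest located minimum, with the left-hand side subtracted; in the free energies the temperature is 298.15 K and each molecule is an ideal gas at 1 atm. In electronic energy the isopropoxy member shows a reaction energy of 9.1 kcal/mol, the 4-(trifluoromethyl)phenyl member one of 9.8 kcal/mol; with a difference of 0.7 kcal/mol no lower member is named. The isopropoxy member's reaction energy in free energy amounts to 10.7 kcal/mol, the 4-(trifluoromethyl)phenyl member's to 12.1 kcal/mol; the two differ by 1.4 kcal/mol, with the isopropoxy member the lower. The difference, the 4-(trifluoromethyl)phenyl member's reaction energy less the isopropoxy member's, is itself a reaction energy: that of a formal exchange, the 4-(trifluoromethyl)phenyl member's reaction run forwards and the isopropoxy member's run backwards. On going from electronic energy to free energy the reaction energy of the isopropoxy member shifts by +1.6 kcal/mol, the one of the 4-(trifluoromethyl)phenyl member by +2.3 kcal/mol: the difference goes from +0.7 kcal/mol to +1.4 kcal/mol, a change of 0.7 kcal/mol. The count for this class covers 75 pairs built from 67 reactions: by size, reaction energies shift by 1.5 kcal/mol in the median and differences change by 0.3 kcal/mol; eight in ten differences change by no more than 0.5 kcal/mol; for the 44 pairs that can be ranked in electronic energy, the ranking in free energy is the same in 39, reversed in none and too close to call in 5; the pairs counted for the class include this pair. On a further pair from this class, estimate the difference in free energy by the one in electronic energy; eight times out of ten the two lie within 0.5 kcal/mol; in 39 of the 44 ranked pairs the lower member stays the same; for a single reaction energy the median shift is 1.5 kcal/mol: at least twice a difference's 0.3 kcal/mol; agreement between the two settings is counted; the accuracy of the harmonic treatment is a separate matter. For this pair the rule is off by 0.7 kcal/mol, a miss outside the 0.5 kcal/mol that covers eight pairs in ten; the call is too close in electronic energy; in free energy the lower reaction energy belongs to the isopropoxy member.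

How often such an estimate holds was counted on some computed cases of the class; for further cases it may hold less often.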